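`CC[c:3]1o[cH:2][cH:8][cH:9]1.FC(F)[CH:7]=[O:6]`

One group changes between the two reactions: C3 of the five-membered ring carries ethyl in one member and methoxy in the other, and everything else stays put. The ethyl member is drawn as `CC[c:3]1o[cH:2][cH:8][cH:9]1.FC(F)[CH:7]=[O:6]>>CC[C@:3]12O[C@H:2]([CH:8]=[CH:9]1)[C@H:7](C(F)F)[O:6]2`, and the methoxy member as `CO[c:3]1o[cH:2][cH:8][cH:9]1.FC(F)[CH:7]=[O:6]>>CO[C@:3]12O[C@H:2]([CH:8]=[CH:9]1)[C@H:7](C(F)F)[O:6]2`. The aldehyde `O=CC(F)F` is common to both.

Reading the drawings: two bonds form, C2-C7 and C3-O6. C2 and C3 are the two ring carbons attached to the ring oxygen, and the aldehyde spans them through its carbon and its oxygen. In the product, C7-O6 drops to a single bond, C8-C9 rises to a double bond, and C2-C8 and C9-C3 drop to single bonds. The changed group therefore sits directly on an atom that gains a bond, C3. C2, the other ring carbon that gains one, lies on the other side of the ring oxygen.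

Open questions: what does the swap do to the barrier, what happens at the bond on C3, and what happens at the bond on C2?

Convention for these notes: the setting, unless another is named: electronic energy, ωB97M-V/def2-TZVP//B3LYP-D3(BJ)/def2-SVP, the gas phase, with a barrier measured from the separated molecules. Going from the ethyl member to the methoxy member lowers the barrier in electronic energy above the separated molecules at ωB97M-V/def2-TZVP//B3LYP-D3(BJ)/def2-SVP in the gas phase by 6.8 kcal/mol, from 13.8 kcal/mol to 7.0 kcal/mol.

On to the two transition states, and one note on terms: the bond orders are of Wiberg's kind, in the IAO basis and the charges are IAO charges, at B3LYP-D3(BJ)/def2-SVP. Start with C3-O6, the bond at the carbon carrying the group. How far has it come in each member? The share of its change in bond order that C3-O6 has made at the transition state of the ethyl member, 36%, is larger than that at the transition state of the methoxy member, 25%. What charge sits at its two ends? Here the charge on C3 at the transition state of the ethyl member, 0.33 e, is more negative than that at the transition state of the methoxy member, 0.49 e, and the charge on O6 at the transition state of the methoxy member, -0.56 e, is more negative than that at the transition state of the ethyl member, -0.51 e.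

Now C2-C7, the new bond at the carbon with no group of its own. The two members are about the same in the share of its change in bond order that C2-C7 has made, the charge on C2 and the charge on C7, all at the transition state.

Which new bond has come further within each member? At the transition state of the ethyl member, C2-C7 is further along than C3-O6, and at the transition state of the methoxy member, C2-C7 is further along than C3-O6. As for the position along the path, the transition state is central in both members.

Where does each step end? The reaction energy in electronic energy between the separate, relaxed molecules of the two sides at ωB97M-V/def2-TZVP//B3LYP-D3(BJ)/def2-SVP in the gas phase for the methoxy member, -12.2 kcal/mol, is lower than that for the ethyl member, -7.1 kcal/mol.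

For the pair at the geometry's own level, the barrier in electronic energy above the separated molecules at B3LYP-D3(BJ)/def2-SVP in the gas phase for the methoxy member, 4.1 kcal/mol, is lower than that for the ethyl member, 11.9 kcal/mol.

How does the barrier go with the progress of C3-O6 at the transition state?

In this pair the lower barrier in electronic energy above the separated molecules at ωB97M-V/def2-TZVP//B3LYP-D3(BJ)/def2-SVP in the gas phase goes with the smaller share of its change in bond order that C3-O6 has made at the transition state.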